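Question: in the step `C[N:2]=[N+:6]=[N-:3].c1cc([C:4]#[CH:7])ccn1>>C[n:2]1[n:6][n:3][c:4](-c2ccncc2)[cH:7]1`, which bonds change between the labelled atoms, and where does its barrier stand within its class?

The methyl group sits on N2 of the azide `C[N:2]=[N+:6]=[N-:3]`; its neighbour N6 carries the positive formal charge, and N3, at the end of the chain, carries the negative one. The alkyne `[CH:7]#[C:4]c1ccncc1` has a hydrogen on C7 and a pyridine ring on C4, attached through the ring carbon para to the ring nitrogen. The step drawn here, read from left to right, is a 1,3-dipolar cycloaddition of an azide to an alkyne.

Two bonds form: N2-C7 joins the methyl-bearing nitrogen to the hydrogen-bearing alkyne carbon, and N3-C4 joins the end of the azide chain to the carbon that bears the pyridine ring. The product `C[n:2]1[cH:7][c:4](-c2ccncc2)[n:3][n:6]1` is a triazole, a ring of five atoms in which N6 lies between N2 and N3, and C7 lies between N2 and C4. N2-N6 and N6-N3, each drawn double in the azide, become bonds of this ring, as does C7-C4, drawn triple in the alkyne. The product is drawn with no formal charge.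

Every barrier here is an electronic energy at B3LYP-D3(BJ)/def2-SVP; nothing was optimised in a solvent model: the gas-phase geometries are kept, and the energy in such a model is computed on them as they are; every barrier is taken from the separated molecules. This step's barrier stands at 14.2 kcal/mol in the gas phase and at 15.3 kcal/mol in a conductor-like polarizable continuum model of acetonitrile, a shift of +1.1 kcal/mol with the change of medium. Taking the 486 counted steps of the class together, the median of the shifts is +2.0 kcal/mol, and +1.0 kcal/mol to +3.1 kcal/mol is the span of eight in ten; this step is one of the counted; it lies within that span. Turning to a further step of this class, add 2.0 kcal/mol to its barrier in the gas phase to estimate the one in the conductor-like model of acetonitrile, the margin being 1.1 kcal/mol (so far does the span reach from its median); the margin tells how well the one medium's barrier can stand in for the other's, nothing on the continuum model's accuracy; at 1.1 kcal/mol the margin is over half of the median's 2.0 kcal/mol: the rule says which way the barrier shifts rather than how far. For the step at hand, 14.2 kcal/mol plus 2.0 kcal/mol gives 16.2 kcal/mol; in the conductor-like model of acetonitrile the calculation finds 15.3 kcal/mol, a distance of 0.9 kcal/mol, inside the margin; had nothing been added, 1.1 kcal/mol would lie between the two.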